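The forecaster's first thought was that the formyl group would shift from one carbon to its neighbour but one. The starting material is `NC(N)=NCC=O`, with labels `N[C:1](N)=[N:8][CH2:9][CH:5]=O`. A carbon bearing two amino groups, C1, is doubly bonded to N8. N8 carries the methylene carbon C9, and C9 carries the aldehyde carbon C5. The product is `[CH2:9]=[N:8][C:1](N)(N)[CH:5]=O`. In it C5 sits on C1, and the double bond to nitrogen now runs from N8 to C9. Reading the two drawings against each other, C1-C5 forms and C9-C5 breaks. C9-N8 rises to a double bond. C1-N8 drops to a single bond.

The forecaster pictured the aldehyde carbon bridging its old and its new partner, partly bonded to both. It reasoned that C1 would give up the sharing of electrons with its three nitrogens on becoming tetrahedral. The forecaster thought that the new double bond to the methylene carbon would repay too little of that. From this the forecaster concluded that the transition state should come late and look like the product. The forming bond was expected to be the tighter of the two at that point, and the breaking bond was expected to be stretched somewhat beyond it. On cost, the forecaster argued that a bridged shift of an acyl group with no charge to help it should be expensive. It reasoned that bent overlap to two centres at once would be poor, and that C1 would be a reluctant place for an acyl group to land.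

Now to the optimised saddle point. The reacting atoms C1, N8, C9 and C5 make a ring of four atoms there, and the structure has a single imaginary frequency of 955i cm-1. The new bond comes up for inspection with C1-C5 at 2.14 Å at the transition state, against C1-C5 at 1.54 Å at the product end of the path. On that distance, the blind forecast of 1.90 Å for C1-C5 at the transition state is 0.24 Å shorter than the calculated value. The old bond to the methylene carbon starts out as C9-C5 at 1.52 Å at the reactant end of the path, and the saddle point has C9-C5 at 2.15 Å at the transition state. The forecast of 2.02 Å for C9-C5 is 0.13 Å shorter than the calculated value and counts as a hit.

Distances tell only part of how much bonding is left, and bond orders tell the rest. A word on definitions: the charges are IAO charges and the bond orders are of Wiberg's kind, in the IAO basis, at B3LYP-D3(BJ)/def2-SVP. The aldehyde carbon keeps a C9-C5 bond order of 0.42 at the transition state and has reached a C1-C5 bond order of 0.29. In terms of progress, C9-C5 stands at 58% of its change in bond order, while C1-C5 stands at 30% of its change in bond order. The two bonds to N8 stand at a C9-N8 bond order of 1.29 and a C1-N8 bond order of 1.27. As for the pair that forms and breaks, the two forming and breaking bonds have made 44% of their change in bond order on average. Where the saddle point lies on the way from one structure to the other: the blind forecast that the transition state would be late does not hold: the transition state is central.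

What remains is the price of getting there. For the convention, energies are given in electronic energy at ωB97M-V/def2-TZVP//B3LYP-D3(BJ)/def2-SVP in the gas phase, unless something else is named, and a barrier is counted from the minimum at the reactant end of the path. The product end of the path comes with a 22.5 kcal/mol reaction energy in electronic energy between the minima at the two ends of the path at ωB97M-V/def2-TZVP//B3LYP-D3(BJ)/def2-SVP in the gas phase. The climb to the four-atom ring comes out as an 83.1 kcal/mol barrier in electronic energy above the minimum at the reactant end of the path at ωB97M-V/def2-TZVP//B3LYP-D3(BJ)/def2-SVP in the gas phase. Set against that figure, the blind forecast of 56.0 kcal/mol for the barrier in electronic energy above the minimum at the reactant end of the path at ωB97M-V/def2-TZVP//B3LYP-D3(BJ)/def2-SVP in the gas phase lies 27.1 kcal/mol under the calculated value.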